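`[NH:4]=[NH:6].Fc1c(F)c(F)c(C[C:8]#[CH:1])c(F)c1F`

H4-C1 and H6-C8 have to be made, and H4-N4 and N6-H6 have to be broken, all four in the same step. Written out with its labels, the reaction is `[NH:4]=[NH:6].Fc1c(F)c(F)c(C[C:8]#[CH:1])c(F)c1F>>Fc1c(F)c(F)c(C[CH:8]=[CH2:1])c(F)c1F.[N:4]#[N:6]`. H4 and H6 both start on diimide, `[NH:4]=[NH:6]`, a chain of two nitrogen atoms, N4 and N6, joined by a double bond, with one hydrogen on each nitrogen. The other reactant is the alkyne `[CH:1]#[C:8]Cc1c(F)c(F)c(F)c(F)c1F`. Its triple bond joins C1 and C8. C1 is the end of the chain and carries one hydrogen of its own. C8 carries a methylene group, and this methylene group is bonded to a six-membered benzene ring. The other five ring carbons each carry a fluorine atom, so the substituent on C8 is a pentafluorobenzyl group.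

Six named atoms take part in the bond changes: the two hydrogens H4 and H6, the nitrogens N4 and N6, and the carbons C1 and C8. This takes in every atom of diimide and two atoms of the alkyne. On the carbon side the product is `[CH2:1]=[CH:8]Cc1c(F)c(F)c(F)c(F)c1F`. In it, C1 is a terminal carbon bearing two hydrogens, and C8 bears one hydrogen and the methylene group it had from the start. C1-C8, a triple bond as drawn in the alkyne, is a double bond as drawn in this product. The fluorinated ring stays one methylene group away from C8, and its five fluorine atoms remain on the same ring carbons. On the nitrogen side, N4 and N6 are left with no hydrogen at all and depart as dinitrogen, `[N:4]#[N:6]`, in which N4-N6 is drawn as a triple bond.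

This reaction's class has a card, which rests on 43 reactions of our own computing; each is, as drawn, a diimide reduction of an alkyne, and has a path that joins its two ends; all of them pair diimide in its cis form with ethyne or another terminal alkyne. Energies are electronic energies at ωB97M-V/def2-TZVP//B3LYP-D3(BJ)/def2-SVP in the gas phase; a barrier counts from the separated molecules. Eight of ten barriers of the card lie between 2.1 kcal/mol and 3.9 kcal/mol; the median is 3.4 kcal/mol. Tried on its own members, each left out in turn, the median of the others misses the calculated barrier by 0.6 kcal/mol on the mean; 95% of these estimates lie within two kcal/mol. Made without this reaction, the estimate is 3.4 kcal/mol. Its calculated barrier is 3.2 kcal/mol. This barrier lies inside the span in which eight of ten of the card's barriers lie. At 0.2 kcal/mol too high, the estimate's miss is smaller than the card's mean error of 0.6 kcal/mol. At the saddle point, for H4-C1 the card's middle eight tenths run from 1.67 Å to 1.75 Å, the card's estimate is 1.72 Å, the calculated length 1.73 Å; for H6-C8 the card's middle eight tenths run from 1.72 Å to 1.78 Å, the card's estimate is 1.75 Å, the calculated length 1.75 Å; for H4-N4 the card's middle eight tenths run from 1.11 Å to 1.13 Å, the card's estimate is 1.11 Å, the calculated length 1.11 Å; for N6-H6 the card's middle eight tenths run from 1.10 Å to 1.11 Å, the card's estimate is 1.11 Å, the calculated length 1.11 Å. Judged by how far the bond changes have come, the transition state is early.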